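`Cl[C:4]#[N+:7][O-:2].CO/[CH:6]=[CH:3]/C=O`

Five atoms make up the ring in which the bonds change at the saddle point: O2, N7 and C4 of `Cl[C:4]#[N+:7][O-:2]`, and C3 and C6 of `CO/[CH:6]=[CH:3]/C=O`. In the first molecule C4 carries the chlorine and is triply bonded to N7, which bears the formal positive charge; O2 holds the negative one. In the second molecule C6 carries the methoxy group and C3 the aldehyde group, the two standing trans across the double bond. The product `CO[C@H:6]1[O:2][N:7]=[C:4](Cl)[C@@H:3]1C=O` shows what has to happen. C4-C3 forms and O2-C6 forms, so the chain of three atoms is joined at both ends to the two alkene carbons. C4-N7 drops to a double bond, and C3-C6 drops to a single bond. The methoxy group ends up on the carbon next to the ring oxygen, the aldehyde group on the carbon next to the chlorinated one. In the saddle point located for this step, the aldehyde carbonyl group is s-trans to the reacting C3-C6 double bond.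

How high does this saddle point lie above the two molecules, and how does the reading depend on the level that evaluates it? A convention is needed at this point: the level is B3LYP-D3(BJ)/def2-SVP in the gas phase and the energies are given in electronic energy, unless something else is named; a barrier is counted from the separated molecules. The optimisation yields a 4.0 kcal/mol barrier in electronic energy above the separated molecules at B3LYP-D3(BJ)/def2-SVP in the gas phase, and the product side comes with a reaction energy of -47.2 kcal/mol in electronic energy between the separate, relaxed molecules of the two sides at B3LYP-D3(BJ)/def2-SVP in the gas phase.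

What do the same structures give when they are evaluated anew? The closest relative by name comes next, and the result is an 8.3 kcal/mol barrier in electronic energy above the separated molecules at B3LYP/6-31G(d)//B3LYP-D3(BJ)/def2-SVP in the gas phase; going from B3LYP-D3(BJ)/def2-SVP to B3LYP/6-31G(d)//B3LYP-D3(BJ)/def2-SVP, in electronic energy in the gas phase, raises the barrier, counted from the separated molecules, by 4.3 kcal/mol. The reaction is assigned a reaction energy of -46.2 kcal/mol in electronic energy between the separate, relaxed molecules of the two sides at B3LYP/6-31G(d)//B3LYP-D3(BJ)/def2-SVP in the gas phase.

What do the two levels with the triple-zeta basis set return? One of them delivers an 11.6 kcal/mol barrier in electronic energy above the separated molecules at M06-2X/def2-TZVP//B3LYP-D3(BJ)/def2-SVP in the gas phase, paired with a reaction energy of -50.8 kcal/mol in electronic energy between the separate, relaxed molecules of the two sides at M06-2X/def2-TZVP//B3LYP-D3(BJ)/def2-SVP in the gas phase. Against the starting value, going from B3LYP-D3(BJ)/def2-SVP to M06-2X/def2-TZVP//B3LYP-D3(BJ)/def2-SVP, in electronic energy in the gas phase, raises the barrier, counted from the separated molecules, by 7.6 kcal/mol.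

The remaining level has an 8.4 kcal/mol barrier in electronic energy above the separated molecules at ωB97M-V/def2-TZVP//B3LYP-D3(BJ)/def2-SVP in the gas phase and a reaction energy of -55.7 kcal/mol in electronic energy between the separate, relaxed molecules of the two sides at ωB97M-V/def2-TZVP//B3LYP-D3(BJ)/def2-SVP in the gas phase. For this last pair of levels, going from B3LYP-D3(BJ)/def2-SVP to ωB97M-V/def2-TZVP//B3LYP-D3(BJ)/def2-SVP, in electronic energy in the gas phase, raises the barrier, counted from the separated molecules, by 4.4 kcal/mol.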